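The forecaster could see the structures, the bonds that change, the level and the medium, and it could see no number of the calculation. The reaction as drawn is `C[CH2:2][O:6]/[C:7](N)=[N:1]/N>>C[CH2:2][N:1](N)[C:7](N)=[O:6]`. On the left, an ethyl group is bonded through C2 to O6. O6 is bonded to C7, which carries an amino group and a double bond to N1, and N1 carries a further amino group. On the right, C2 is bonded to N1 and C7 is a carbonyl carbon. C2-N1 forms and C2-O6 breaks, while C7-O6 rises to a double bond and C7-N1 drops to a single bond. The reacting atoms C2, O6, C7 and N1 make up a ring of four atoms at the transition state.

The forecaster pictured a migration of the ethyl carbon from O6 to N1 within that ring. It reasoned that the shift would be a substitution at a saturated carbon, with nitrogen displacing oxygen, and mistakenly called it backside-type, though in such a ring the attack is frontside. The forecaster thought that the four-atom geometry would force nitrogen and oxygen to approach C2 at an angle far from linear. The forecaster reasoned that this angle would raise the barrier. It also expected a cost from the partial breaking of a strong carbon-oxygen single bond and from a partial loss of conjugation in the central unit. The forecaster thought that the amino groups on C7 and N1 would make N1 a reasonable nucleophile but would leave the cost of the geometry in place. For the shape of the saddle point, it reasoned that the product should be considerably more stable than the reactant and that the saddle point should therefore shift somewhat toward the reactant side. The forecaster assumed that the cyclic geometry would still keep the two partial bonds alike in length. It expected both bonds to be stretched, with the forming carbon-nitrogen bond slightly longer than the breaking carbon-oxygen bond. The forecaster concluded that the transition state would be central.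

The first question for the calculation is the height of the barrier. The level is ωB97M-V/def2-TZVP//B3LYP-D3(BJ)/def2-SVP in the gas phase and the energies are given in electronic energy, unless something else is named; a barrier is counted from the minimum at the reactant end of the path. The barrier in electronic energy above the minimum at the reactant end of the path in the gas phase, always with the saddle point and the minima on both sides as optimised at B3LYP-D3(BJ)/def2-SVP, comes to 48.8 kcal/mol at B3LYP-D3(BJ)/def2-SVP, 57.2 kcal/mol at M06-2X/def2-TZVP and 53.3 kcal/mol at ωB97M-V/def2-TZVP. The blind forecast of 45.0 kcal/mol for the barrier in electronic energy above the minimum at the reactant end of the path at ωB97M-V/def2-TZVP//B3LYP-D3(BJ)/def2-SVP in the gas phase lies 8.3 kcal/mol under the calculated value. The balance of the whole step comes to a -20.0 kcal/mol reaction energy in electronic energy between the minima at the two ends of the path at ωB97M-V/def2-TZVP//B3LYP-D3(BJ)/def2-SVP in the gas phase.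

Next come the two bonds at the migrating carbon. On the oxygen side the calculation starts from C2-O6 at 1.43 Å at the reactant end of the path. The optimised saddle structure then has C2-O6 at 2.10 Å at the transition state. The forecast of 2.00 Å for C2-O6 is 0.10 Å shorter than the calculated value and counts as a hit. On the nitrogen side the path ends with C2-N1 at 1.45 Å at the product end of the path. The same bond appears in the optimised saddle structure with C2-N1 at 2.22 Å at the transition state. The forecast of 2.10 Å for C2-N1 is 0.12 Å shorter than the calculated value and counts as a hit.

Lengths alone leave open how the electrons are shared out among the four atoms. The charges are IAO charges and the bond orders are of Wiberg's kind, in the IAO basis, at B3LYP-D3(BJ)/def2-SVP. The calculation sets O6 with a charge of -0.35 e at the reactant end of the path beside O6 with a charge of -0.50 e at the transition state. For the nitrogen it sets N1 with a charge of -0.39 e at the reactant end of the path beside N1 with a charge of -0.35 e at the transition state. The two bonds at the migrating carbon carry C2-N1 with a bond order of 0.36 and C2-O6 with a bond order of 0.37. The two bonds at the central carbon carry C7-O6 with a bond order of 1.34 and C7-N1 with a bond order of 1.38. C2-N1 stands at 36% of its change in bond order, and C2-O6 stands at 61% of its change in bond order. C2-O6 is further along than C2-N1 at the transition state. On average the two forming and breaking bonds stand at 49% of their change in bond order at the transition state. The calculation also assigns a synchronicity of 0.75 at the transition state. Along the path the bonds change in one stage. The blind forecast that the transition state would be central holds: the saddle point is central.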